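Which groups sit on the atoms that react? The step as drawn is `COC(=O)[C:9](C#N)=[N+:2]=[N-:6].CN(C)C(=O)[C:1]#[N:3]>>COC(=O)[C@:9]1(C#N)[N:2]=[N:6][N:3]=[C:1]1C(=O)N(C)C`. In the diazo compound, `COC(=O)[C:9](C#N)=[N+:2]=[N-:6]`, the carbon C9 carries a methyl ester group and a cyano group, each attached through its own carbon atom. C9 is doubly bonded to N2, which bears a formal plus charge, and N2 is doubly bonded to N6, the end of the chain, which bears a formal minus charge. In the nitrile, `CN(C)C(=O)[C:1]#[N:3]`, C1 is triply bonded to N3 and carries the carbonyl carbon of a dimethylamide group. N3 carries nothing else. None of these atoms bears a hydrogen.

The step drawn here, read from left to right, is a 1,3-dipolar cycloaddition of a diazo compound to a nitrile.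

Which atoms meet? The two ends of the diazo chain, C9 and N6, reach the two ends of the nitrile's triple bond. C9-C1 forms, and N6-N3 forms. Two bonds form, and no bond breaks as drawn.

What becomes of the bonds already there? C9-N2 drops to a single bond. C1-N3 drops from a triple to a double bond. N2-N6 is drawn as a double bond on both sides of the arrow. The formal charges on N2 and N6 are absent from the drawn product.

What does the product look like? It is `COC(=O)[C@:9]1(C#N)[N:2]=[N:6][N:3]=[C:1]1C(=O)N(C)C`, a ring of five atoms that runs C9, N2, N6, N3, C1 and back to C9. C9 now has four different neighbours: the ester carbon, the cyano carbon, N2 and C1. It is drawn as a stereocentre. C1 keeps its dimethylamide group and is doubly bonded to N3. The ester, cyano and amide groups are drawn unchanged.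

What stands on either side of each new bond? C9-C1 joins the carbon with the ester and cyano groups to the carbon with the amide group, so three groups flank this bond. N6-N3 joins two nitrogen atoms with no substituent on either.

What shape do the reacting atoms take on the way? At the saddle point, C9, N2, N6, N3 and C1 form a ring of five atoms. How far have C9-C1 and N6-N3 come at that point?

At B3LYP-D3(BJ)/def2-SVP in the gas phase: electronic energies, counted from the complex of the two partners; a bond's progress is the share made of its change in Wiberg bond order between the path's two ends. The step has a barrier of 33.2 kcal/mol and a reaction energy of +14.5 kcal/mol. The saddle point has C9-C1 at 1.94 Å (bond order 0.47) and N6-N3 at 2.08 Å (bond order 0.39).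

The 53 steps of its class, computed alike, have a median of 33% for how far the two forming bonds have come at the saddle point, and eight of ten lie between 28% and 37%; here it is 44% on the mean: this step lies over the upper end of that span. Cut in two at their median reaction energy, -10.0 kcal/mol, these steps part so: the more downhill half has its saddle points at a median of 31%, the other half at 36%: in this class the bonds have come less far at the saddle points of the more downhill steps; this step is of the less downhill half. Beside two other classes computed alike, from the most downhill on, each with its median reaction energy and the median of how far the bonds have come at its saddle points: a 1,3-dipolar cycloaddition of an azomethine ylide to an alkyne, 126 steps: -67.5 kcal/mol, 21%; a [4+2] cycloaddition of an alpha-oxoketene with a carbonyl compound to a 1,3-dioxin-4-one, 136 steps: -22.6 kcal/mol, 24%; this step's class, 53 steps: -10.0 kcal/mol, 33%.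

In 55 of every 100 steps of this step's class the bond that stands in C9-C1's place is further along at the saddle point than the one in N6-N3's, in 0 the other way round; in 45 the two are level or no call can be made; for this step no call can be made. On a next step of this step's class allow for 5 points to either side of the class's median: eight of ten or more of its steps lie within that; less far the more downhill that next step is.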